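The question: for `C[C@H]1N[C:8](=O)[C@H:7]1[CH3:3]>>C[C@@H](N[CH:8]=O)[CH:7]=[CH2:3]`, which bonds change, how high is the barrier, and what does the transition state look like?

The forecaster could see the two structures, the list of changing bonds, the level of theory, the medium and what was asked; it could see no number from the calculation. The reactant holds a four-membered ring made of the nitrogen, the carbonyl carbon C8, the ring carbon C7 and a ring carbon that bears a methyl group. C7 also bears the methyl carbon C3, and H3 is one of the hydrogens on C3. In the product the ring is open. C8 now holds its oxygen, the nitrogen and the former H3, while C7 and C3 form a terminal double bond. On the drawn structures, C8-H3 forms, C3-H3 breaks, C8-C7 breaks and C7-C3 rises to a double bond.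

The forecaster expected the opening of the four-membered ring to pay back part of the cost of breaking the carbon-carbon single bond, so the barrier should fall below that of a fragmentation with no such ring. Against that, the hydrogen would land on a carbonyl carbon and would leave an unactivated methyl group. The forecaster judged that the shift would get no particular help beyond the nitrogen lone pair stabilizing the developing product. The forecaster guessed a figure for the barrier from these two considerations. For the geometry, the forecaster reasoned that the opening of the ring would begin the carbon-carbon cleavage before the hydrogen transfer was complete. C8-C7 should therefore be well stretched but still in contact. H3 should sit roughly midway between C3 and C8, somewhat closer to C3. Both motions should have reached a middle point, and the forecaster concluded that the transition state would be central.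

Turning to the calculation, barriers are counted from the minimum at the reactant end of the path; unless something else is named they are given in electronic energy, in the gas phase, at B3LYP-D3(BJ)/def2-SVP. The step has a barrier of 98.3 kcal/mol in electronic energy above the minimum at the reactant end of the path at B3LYP-D3(BJ)/def2-SVP in the gas phase. The blind forecast of 48.0 kcal/mol for the barrier in electronic energy above the minimum at the reactant end of the path at B3LYP-D3(BJ)/def2-SVP in the gas phase came out 50.3 kcal/mol too low. For the step as a whole, the calculation adds a reaction energy in electronic energy between the minima at the two ends of the path at B3LYP-D3(BJ)/def2-SVP in the gas phase that comes to 6.1 kcal/mol.

The geometry comes next. At the transition state the reacting atoms form a ring of four atoms: C8, C7, C3 and H3. The path has a single stage, and the optimised saddle point has a single imaginary frequency of 1604i cm-1. C3-H3 makes up 52% of the stretching of the three forming and breaking bonds in the imaginary mode. C8-H3 makes up 45% of the stretching of the three forming and breaking bonds in the imaginary mode. C8-C7 makes up 3% of the stretching of the three forming and breaking bonds in the imaginary mode.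

For the ring bond the computed structures give C8-C7 measuring 1.55 Å at the reactant end of the path and C8-C7 measuring 2.08 Å at the transition state. The forecast of 2.10 Å for C8-C7 came out 0.02 Å too long, which counts as a hit. The bond that H3 leaves has C3-H3 measuring 1.10 Å at the reactant end of the path and C3-H3 measuring 1.38 Å at the transition state. On the receiving carbon there is C8-H3 measuring 1.12 Å at the product end of the path and C8-H3 measuring 1.39 Å at the transition state. The forecast of 1.45 Å for C8-H3 came out 0.06 Å too long, which counts as a hit. C8-H3 at the transition state, 1.39 Å, and C3-H3, 1.38 Å, are about the same.

The electronic side of the step remains. The bond orders are of Wiberg's kind, in the IAO basis and the charges are IAO charges. H3 carries a charge of 0.13 e on H3 at the reactant end of the path and a charge of 0.06 e on H3 at the transition state. Its origin C3 carries a charge of -0.38 e on C3 at the reactant end of the path and a charge of -0.22 e on C3 at the transition state. On C7 the values are a charge of -0.16 e on C7 at the reactant end of the path and a charge of -0.32 e on C7 at the transition state. On C8 they are a charge of 0.43 e on C8 at the reactant end of the path and a charge of 0.40 e on C8 at the transition state.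

The saddle point shows C8-H3 with a bond order of 0.42, C3-H3 with a bond order of 0.43 and C8-C7 with a bond order of 0.39. The bond order of C3-H3 at the transition state, 0.43, and that of C8-C7, 0.39, are about the same. Beside these three stands C7-C3 with a bond order of 1.23 at the transition state. Measured against the two ends of the path, C8-H3 stands at 46% of its change in bond order, C3-H3 stands at 55% of its change in bond order, and C8-C7 stands at 58% of its change in bond order. At the transition state, C8-C7 and C3-H3 are about equally far along. The three forming and breaking bonds have made 53% of their change in bond order on average at the transition state, with a synchronicity of 0.94 at the transition state. The blind forecast that the transition state would be central holds: this is a central transition state.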